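The forecaster's first thought on seeing the structures was that one group should move and that everything else should stay put. Here is the step as drawn: `CN(C)C(=O)c1cccc[c:2]1[N+:4]#[C-:9]>>CN(C)C(=O)c1cccc[c:2]1[C:9]#[N:4]`. The step drawn here, read from left to right, is a rearrangement of an isocyanide to a nitrile.

Left side: a benzene ring carries two neighbouring substituents. C2 is the ring carbon bound to N4, N4 has a triple bond to the terminal C9, and the formal charges are plus on N4 and minus on C9. The ring carbon next to C2 bears the dimethylamide group. Right side: C2 is bound to C9, and C9 has the triple bond to N4, which now stands at the end of the chain. So C2-C9 forms and C2-N4 breaks. The dimethylamide group keeps its place on the ring.

The forecaster pictured C2 bridging N4 and C9 in one concerted motion. The forecaster reasoned that the migrating aryl group should travel as a roughly neutral fragment. It thought that the isocyanide carbon should supply the electrons for the new bond. The forecaster argued that the bridge should force strongly bent bonding at C2, and that much of the strong carbon-nitrogen linkage should go before the new bond has matured. Both costs would go into the barrier. The forecaster assumed that the aryl ring should ease the barrier slightly through some delocalization, and that the dimethylamide group should oppose it by withdrawing electrons. The forecaster concluded that the two groups should change the barrier by a small net amount. For the geometry of the saddle point the forecaster expected both changing bonds to be long and partial. The forecaster reasoned that the two bonds should be about equally partial, and that the transition state should therefore lie midway and be central.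

Now the calculation. The level is ωB97M-V/def2-TZVP//B3LYP-D3(BJ)/def2-SVP in the gas phase and the energies are given in electronic energy, unless something else is named; a barrier is counted from the reactant at its lowest located minimum. The overall balance of the step comes to a reaction energy of -19.7 kcal/mol in electronic energy between the separate, relaxed molecules of the two sides at ωB97M-V/def2-TZVP//B3LYP-D3(BJ)/def2-SVP in the gas phase. The climb comes out as a 37.5 kcal/mol barrier in electronic energy above the reactant at its lowest located minimum at ωB97M-V/def2-TZVP//B3LYP-D3(BJ)/def2-SVP in the gas phase. The blind forecast of 36.0 kcal/mol for the barrier in electronic energy above the reactant at its lowest located minimum at ωB97M-V/def2-TZVP//B3LYP-D3(BJ)/def2-SVP in the gas phase came out 1.5 kcal/mol too low, which counts as a hit.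

Next, the bonds themselves. The bond to nitrogen comes in with a C2-N4 distance of 1.38 Å at the reactant end of the path. Then comes a C2-N4 distance of 1.79 Å at the transition state. The forecast of 1.80 Å for C2-N4 came out 0.01 Å too long, which counts as a hit.

The carbon-carbon bond goes the other way through the same path, so I note its final value beside its saddle-point value. The optimised structure has a C2-C9 distance of 1.44 Å at the product end of the path. On the way there stands a C2-C9 distance of 1.64 Å at the transition state. As to this distance, the forecast of 1.90 Å for C2-C9 came out 0.26 Å too long.

Now the electronic side. By bond order is meant the Wiberg bond order in the IAO basis, by charge the IAO charge, at B3LYP-D3(BJ)/def2-SVP. Charges next, each atom's reactant value beside its saddle-point value. The ring carbon goes from 0.08 e on C2 at the reactant end of the path to 0.09 e on C2 at the transition state. The nitrogen has -0.10 e on N4 at the reactant end of the path and then -0.19 e on N4 at the transition state. The terminal carbon has -0.08 e on C9 at the reactant end of the path and then -0.05 e on C9 at the transition state.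

How far have the bonds come? The computed bond orders stand at a C2-C9 bond order of 0.69 and a C2-N4 bond order of 0.44. C2-C9 has made 62% of its change in bond order, and C2-N4 has made 59% of its change in bond order. The two forming and breaking bonds have made 61% of their change in bond order on average. The blind forecast that the transition state would be central does not hold: the saddle point is late.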